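How high is the barrier of the step `CC(=O)[N-:1][N+:3](C)=[CH2:6].CO[C:4](C)=[CH2:7]>>CO[C@@:4]1(C)[N:1](C(C)=O)[N:3](C)[CH2:6][CH2:7]1`, and how far does that number differ from one level of theory to another?

The bonds to be made are C6-C7 and N1-C4. As drawn, no bond breaks: C6-N3 drops to a single bond, and C7-C4 drops to a single bond. N1 carries the acetyl group and the formal negative charge, N3 carries a methyl group and the formal positive charge, and C6 is the methylene end of the dipole. In the alkene, C4 carries the methoxy and methyl groups, and C7 is the methylene end. The new ring holds five atoms: N1, N3, C6, C7 and C4.

The step drawn here, read from left to right, is a 1,3-dipolar cycloaddition of an azomethine imine to an alkene.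

The saddle point, which has the exo shape, and the minima on both sides were optimised at B3LYP-D3(BJ)/def2-SVP, and every other level is a single point on those structures. Endo and exo go by the alkene's methyl group here, and not by its ether group. What barrier does each level give? What reaction energy does each give? And how far does each barrier stand from the value at the level of the geometry?

Unless the sentence names something else, read every energy as electronic energy at B3LYP-D3(BJ)/def2-SVP in the gas phase and every barrier as measured from the separated molecules.

The calculation starts from a barrier of 3.7 kcal/mol above the separated molecules, in electronic energy at B3LYP-D3(BJ)/def2-SVP in the gas phase. The single points open with a barrier of 13.3 kcal/mol above the separated molecules, in electronic energy at B3LYP/6-31G(d)//B3LYP-D3(BJ)/def2-SVP in the gas phase. Next comes a barrier of 6.4 kcal/mol above the separated molecules, in electronic energy at M06-2X/6-31G(d)//B3LYP-D3(BJ)/def2-SVP in the gas phase. Beside it stands a barrier of 11.2 kcal/mol above the separated molecules, in electronic energy at M06-2X/def2-TZVP//B3LYP-D3(BJ)/def2-SVP in the gas phase. Then there is a barrier of 5.7 kcal/mol above the separated molecules, in electronic energy at ωB97X-D/def2-SVP//B3LYP-D3(BJ)/def2-SVP in the gas phase. The series closes with a barrier of 10.2 kcal/mol above the separated molecules, in electronic energy at ωB97X-D/def2-TZVP//B3LYP-D3(BJ)/def2-SVP in the gas phase.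

Now the reaction energies. This series opens with a -42.5 kcal/mol reaction energy between the separate, relaxed molecules of the two sides, in electronic energy at B3LYP-D3(BJ)/def2-SVP in the gas phase. The first single point brings a -32.4 kcal/mol reaction energy between the separate, relaxed molecules of the two sides, in electronic energy at B3LYP/6-31G(d)//B3LYP-D3(BJ)/def2-SVP in the gas phase. Next comes a -49.5 kcal/mol reaction energy between the separate, relaxed molecules of the two sides, in electronic energy at M06-2X/6-31G(d)//B3LYP-D3(BJ)/def2-SVP in the gas phase. Beside it stands a -41.4 kcal/mol reaction energy between the separate, relaxed molecules of the two sides, in electronic energy at M06-2X/def2-TZVP//B3LYP-D3(BJ)/def2-SVP in the gas phase. Then there is a -50.8 kcal/mol reaction energy between the separate, relaxed molecules of the two sides, in electronic energy at ωB97X-D/def2-SVP//B3LYP-D3(BJ)/def2-SVP in the gas phase. The series ends with a -42.2 kcal/mol reaction energy between the separate, relaxed molecules of the two sides, in electronic energy at ωB97X-D/def2-TZVP//B3LYP-D3(BJ)/def2-SVP in the gas phase.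

The shifts of the barrier remain, taken in the same order of levels. To begin with, in electronic energy in the gas phase, the change from B3LYP-D3(BJ)/def2-SVP to B3LYP/6-31G(d)//B3LYP-D3(BJ)/def2-SVP raises the barrier, counted from the separated molecules, by 9.6 kcal/mol. Next, in electronic energy in the gas phase, the change from B3LYP-D3(BJ)/def2-SVP to M06-2X/6-31G(d)//B3LYP-D3(BJ)/def2-SVP raises the barrier, counted from the separated molecules, by 2.7 kcal/mol. Beside that, in electronic energy in the gas phase, the change from B3LYP-D3(BJ)/def2-SVP to M06-2X/def2-TZVP//B3LYP-D3(BJ)/def2-SVP raises the barrier, counted from the separated molecules, by 7.5 kcal/mol. Then, in electronic energy in the gas phase, the change from B3LYP-D3(BJ)/def2-SVP to ωB97X-D/def2-SVP//B3LYP-D3(BJ)/def2-SVP raises the barrier, counted from the separated molecules, by 2.0 kcal/mol. Closing the series, in electronic energy in the gas phase, the change from B3LYP-D3(BJ)/def2-SVP to ωB97X-D/def2-TZVP//B3LYP-D3(BJ)/def2-SVP raises the barrier, counted from the separated molecules, by 6.5 kcal/mol.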